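`C[C:7]#[N+:3][CH2-:5].C/[CH:2]=[CH:1]\C(F)(F)F>>C[C:7]1=[N:3][CH2:5][C@H:1](C(F)(F)F)[C@@H:2]1C`

`C[C:7]#[N+:3][CH2-:5].CCC(=O)/[CH:1]=[CH:2]\C>>CCC(=O)[C@@H:1]1[CH2:5][N:3]=[C:7](C)[C@@H:2]1C`

One class holds both reactions shown: taken from left to right as drawn, either one is a 1,3-dipolar cycloaddition of a nitrile ylide to an alkene.

Both the trifluoromethyl member and the propanoyl member have the same ylide on the left-hand side: a methyl group on C7, nitrogen N3 in the middle and a methylene end at C5. The second molecule on the left is an alkene in each case, with the double bond C2-C1 and a methyl group on C2. The one change is the group on C1: a trifluoromethyl group in the trifluoromethyl member, a propanoyl group in the propanoyl member. The right-hand side of each reaction is a single molecule with a ring of five atoms, in the order C7, N3, C5, C1, C2. It has two bonds that the left-hand side lacks: C7-C2 and C5-C1, both new bonds. C2-C1 drops to a single bond. The carbon-nitrogen triple bond of the ylide appears as a carbon-nitrogen double bond in the ring, and the formal charges of the ylide are gone. The changed group stands directly on C1, an atom whose bonds change, on both sides. On the left, C1 is an alkene carbon next to C2. On the right, it is a ring carbon between C2 and C5.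

Both reaction energies are defined alike: the difference between the separate, relaxed molecules of the two sides, with the left-hand side subtracted; reactants and products keep their gas-phase structures, and the solvent model is applied to these in a single-point calculation; what is compared throughout is the electronic reaction energy at B3LYP-D3(BJ)/def2-SVP; lower means more negative or less positive, and a lower member is named only where the two differ by more than 1.0 kcal/mol.

For the reaction energy in the gas phase the calculation returns -74.1 kcal/mol for the trifluoromethyl member and -68.4 kcal/mol for the propanoyl member; the two differ by 5.7 kcal/mol, with the trifluoromethyl member the lower.

In a conductor-like polarizable continuum model of toluene the reaction energy of the trifluoromethyl member is -74.1 kcal/mol and that of the propanoyl member -68.7 kcal/mol: a difference of 5.4 kcal/mol, and the trifluoromethyl member lies lower.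

The difference, the propanoyl member's reaction energy less the trifluoromethyl member's, is what a formal exchange would cost or give: the propanoyl member's reaction forwards together with the trifluoromethyl member's backwards.

The trifluoromethyl member's reaction energy shifts by 0.0 kcal/mol between the gas phase and the conductor-like model of toluene; the propanoyl member's shifts by -0.3 kcal/mol; the difference was +5.7 kcal/mol and becomes +5.4 kcal/mol: a change of 0.3 kcal/mol.

For 149 pairs from 176 reactions of the class, one reaction energy shifts by 0.3 kcal/mol and a pair's difference by 0.2 kcal/mol (median sizes); in eight pairs out of ten the difference changes by 0.3 kcal/mol at most; a lower member can be named in the gas phase in 115 pairs: in the conductor-like model of toluene the same member is lower in 113, the other in none, and the call is too close in 2; that count includes this pair.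

If the pair is a new one of this class, take the difference as it stands in the gas phase and use that value in the conductor-like model of toluene: eight pairs out of ten stay within 0.3 kcal/mol; the ranking is kept in 113 of 115 ranked pairs; single reaction energies are shifted more, but less than twice as much: 0.3 kcal/mol against 0.2 kcal/mol in the median; the 0.3 kcal/mol reflects how the differences scatter, not how accurate the continuum model is.

The rule, applied to this pair, misses by 0.3 kcal/mol, within the 0.3 kcal/mol allowed; the ranking is the same both times: the trifluoromethyl member lies lower in the gas phase and in the conductor-like model of toluene.

How often such an estimate holds was counted on some computed cases of the class; for further cases it may hold less often.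

On the same geometries the more reliable ωB97M-V/def2-TZVP gives gas-phase reaction energies of -80.0 kcal/mol for the trifluoromethyl member and -76.7 kcal/mol for the propanoyl member.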